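`C[c:9]1[n:1][cH:8][cH:10][n:4][n:2]1.NC(=O)[CH:11]=[CH2:5]`

The bonds to be made are C9-C11 and C10-C5, and the drawn reaction that calls for them is `C[c:9]1[n:1][cH:8][cH:10][n:4][n:2]1.NC(=O)[CH:11]=[CH2:5]>>C[C@:9]12[N:1]=[CH:8][C@H:10]([N:4]=[N:2]1)[CH2:5][C@@H:11]2C(N)=O`. As drawn, from left to right, this step is a Diels-Alder reaction of an azine with an alkene. The triazine `C[c:9]1[n:1][cH:8][cH:10][n:4][n:2]1` is a six-membered ring of three nitrogen and three carbon atoms, in which N2 and N4 are neighbours and N1 stands between C9 and C8. Its partner `[CH2:5]=[CH:11]C(N)=O` is acrylamide, an alkene with C5 as its methylene end and C11 as the carbon that carries the carboxamide group. The right side holds one molecule, `C[C@@:9]12[N:1]=[CH:8][C@@H:10]([CH2:5][C@@H:11]1C(N)=O)[N:4]=[N:2]2`, a bicyclic compound with C9 and C10 as bridgeheads, joined by three bridges of two atoms each: N1 and C8, N2 and N4, C11 and C5. The drawing marks no bond as broken. In the ring, C9-N2, N4-C10, C9-N1 and C8-C10 each drops to a single bond, while N2-N4 and N1-C8 each rises to a double bond. The alkene bond C11-C5 drops to a single bond. C9 bears the methyl group and C10 one hydrogen; C11 bears one hydrogen beside the carboxamide group, and C5 bears two hydrogens. The new bond C9-C11 joins the methyl-bearing ring carbon to the carboxamide-bearing alkene carbon. By reaction energy is meant the difference between the separate, relaxed molecules of the two sides; all energies are electronic energies in the gas phase; both levels are run on one set of geometries, from B3LYP-D3(BJ)/def2-SVP. This step's reaction energy is -15.0 kcal/mol at B3LYP-D3(BJ)/def2-SVP and -8.9 kcal/mol at B3LYP-D3(BJ)/def2-TZVP: a shift of +6.1 kcal/mol. For this class (586 counted steps), the shift has a median of +6.0 kcal/mol, eight of ten from +5.1 kcal/mol to +7.5 kcal/mol; this step is among those counted and lies inside that span. For a further step in this class, its reaction energy at B3LYP-D3(BJ)/def2-SVP plus 6.0 kcal/mol stands for the one at B3LYP-D3(BJ)/def2-TZVP, allowing 1.5 kcal/mol, as far as that span reaches from the median; the margin is on the shift between the two levels alone, not on how accurate either level is. Applied to this step, the rule turns -15.0 kcal/mol into -9.0 kcal/mol (plus 6.0 kcal/mol), against -8.9 kcal/mol at B3LYP-D3(BJ)/def2-TZVP, a gap of 0.1 kcal/mol, inside the margin. For steps of this kind the more reliable ωB97M-V/def2-TZVP puts the reaction energy about 10 kcal/mol lower than B3LYP-D3(BJ)/def2-TZVP does, which would make it about -19 kcal/mol for this step.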